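Start with what sits on the reacting atoms. In `[CH:3]#[C:9]CCCC`, a terminal alkyne, C9 carries the straight butyl chain and C3 carries one hydrogen. In `[N-:5]=[N+:8]=[O:4]`, O4 and N5 are the two ends of a three-atom chain with N8 in the middle; N5 has the formal negative charge, N8 the formal positive one. Whole step as drawn: `[N-:5]=[N+:8]=[O:4].CCCC[C:9]#[CH:3]>>CCCC[c:9]1[o:4][n:8][n:5][cH:3]1`. As drawn, from left to right, this step is a 1,3-dipolar cycloaddition of nitrous oxide to an alkyne. The product side is one molecule, `CCCC[c:9]1[cH:3][n:5][n:8][o:4]1`: a five-membered ring of one oxygen, two nitrogens and two carbons, with the butyl chain as its one substituent and with no formal charges. O4-C9 and N5-C3 are the new bonds, and each joins an end of the three-atom chain to an alkyne carbon. The triple bond C9-C3 is gone; in a Kekulé drawing of the ring, C9-C3 is double. In that same drawing, O4-N8 drops to a single bond. One set of geometries, optimised at B3LYP-D3(BJ)/def2-SVP, serves both levels; by reaction energy is meant the difference between the separate, relaxed molecules of the two sides; the energies are electronic, in the gas phase. This step's reaction energy is -43.7 kcal/mol at M06-2X/def2-TZVP and -47.0 kcal/mol at ωB97M-V/def2-TZVP: the reaction energy shifts by -3.3 kcal/mol. Within the class, over 119 counted steps, the median shift is -3.3 kcal/mol and eight of ten fall between -3.9 kcal/mol and -3.0 kcal/mol; among those counted, this step lies inside that span. Given a further step of the class, take 3.3 kcal/mol off its reaction energy at M06-2X/def2-TZVP to estimate the one at ωB97M-V/def2-TZVP; 0.6 kcal/mol is the margin, that span's farthest reach from its median; that margin is on the change of level alone. On this step -43.7 kcal/mol less 3.3 kcal/mol gives -47.0 kcal/mol, which is the value computed at ωB97M-V/def2-TZVP to the tenth; the rule aside, 3.3 kcal/mol separates the value at M06-2X/def2-TZVP from the value at ωB97M-V/def2-TZVP.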